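`C=CC[C@H]1C[C@@H:2]2[CH:1]=[CH:9][C@@:5]1(C(=O)OC)[C:4](=O)[O:6]2`

The bonds that have to break here are C5-C4 and C2-O6, and the reaction as drawn is `C=CC[C@H]1C[C@@H:2]2[CH:1]=[CH:9][C@@:5]1(C(=O)OC)[C:4](=O)[O:6]2>>C=CC[C@H]1C[CH:2]=[CH:1][CH:9]=[C:5]1C(=O)OC.O=[C:4]=[O:6]`. The step drawn here, read from left to right, is a retro-Diels-Alder loss of carbon dioxide from the bicyclic adduct of a 2-pyrone and an alkene. The starting material, `C=CC[C@H]1C[C@@H:2]2[CH:1]=[CH:9][C@@:5]1(C(=O)OC)[C:4](=O)[O:6]2`, is a bicycle whose two bridgehead carbons, C2 and C5, are joined by three bridges of two atoms each. One bridge is the double bond between C1 and C9, with C1 on C2 and C9 on C5. The second is the lactone link, in which C4 sits on C5, carries a carbonyl oxygen and is singly bonded to O6, and O6 ties back to C2. The third is a methylene on C2 and, next to it, a ring carbon that bears an allyl group and is bonded to C5. C5 also carries a methyl ester group, which gives it four carbon neighbours, while C2 holds one hydrogen. The first product, `C=CC[C@H]1C[CH:2]=[CH:1][CH:9]=[C:5]1C(=O)OC`, is a six-membered carbon ring with two double bonds. The second product is `O=[C:4]=[O:6]`, carbon dioxide. No pair of atoms bonded on the product side is unbonded on the reactant side. C5-C4 and C2-O6 are gone, which frees the unit of C4, O6 and the carbonyl oxygen from the ring, and O6-C4 rises to a double bond. In the ring, C1-C2 rises to a double bond, C5-C9 rises to a double bond, and C9-C1 drops to a single bond. C5 ends up with three neighbours: C9, the allyl-bearing ring carbon and the ester carbon. Reaction energies are differences between the separate, relaxed molecules of the two sides; one set of geometries, optimised at B3LYP-D3(BJ)/def2-SVP, serves both levels; the energies are electronic, in the gas phase. This step's reaction energy reads -10.7 kcal/mol at M06-2X/def2-TZVP and -8.5 kcal/mol at ωB97M-V/def2-TZVP; the shift is +2.2 kcal/mol. Among the 384 steps counted for this class, the median shift is +1.8 kcal/mol and eight of ten fall between +1.4 kcal/mol and +2.4 kcal/mol; among those counted, this step lies inside that span. With a further step of this class in hand, add 1.8 kcal/mol to the value at M06-2X/def2-TZVP, and the result estimates that step's reaction energy at ωB97M-V/def2-TZVP; 0.6 kcal/mol is the margin, as far as that span reaches from the median; that margin is on the change of level alone. Applied to this step, the rule turns -10.7 kcal/mol into -8.9 kcal/mol (plus 1.8 kcal/mol); the value computed at ωB97M-V/def2-TZVP is -8.5 kcal/mol, a gap of 0.4 kcal/mol, inside the margin.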